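Notes to self, the step as drawn: `n1c(NC)n[c:5]([Cl:3])c(Cl)c1N1CCN(C)CC1.c1cc[n-:1]c1>>c1ccc[n:1]1-[c:5]1nc(nc(N2CCN(CC2)C)c1Cl)NC.[Cl-:3]`.

First look at the structures: the forecaster thought that the methylamino group and the piperazine ring would donate strongly into the central ring. It reasoned that such a ring would be a poor electrophile and would hold negative charge poorly.

In kind, the step is an attack of an anion on a halogen-bearing aromatic carbon.

The central ring of the substrate has six atoms, two of them nitrogen. The pyrrolide is a ring of five atoms that carries one negative charge. That charge is drawn on N1. C5 carries Cl3 and sits between a ring nitrogen and the ring carbon with the other chlorine. C5-N1 forms and C5-Cl3 breaks.

The forecaster argued that attack should cost the delocalised pyrrolide some of its charge distribution. It assumed that the anion would be well bound to the substrate and would have to leave that arrangement to attack. It judged that both effects should raise the barrier, while the loss of chloride should help lower it. The forecaster concluded that the barrier should come from weighing these three effects.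

For the transition state the forecaster reasoned that a donor-rich ring would need strong bonding from N1 before Cl3 departs. It expected a short C5-N1 distance there. The forecaster thought that C5-Cl3 should be clearly stretched there, since the ring should be unable to hold the charge and chloride should begin to leave as the nitrogen arrives.

Now the calculation. A neural network potential named OrbMol v2 gave both geometries and energies. For everything below, the measure is gas-phase electronic energy, from the complex of the two partners, unless said otherwise.

The climb comes out as an 11.3 kcal/mol barrier. The blind forecast of 15.0 kcal/mol for the barrier turned out 3.7 kcal/mol too high. For the whole step there is a reaction energy that comes to -40.2 kcal/mol between the two end minima, where the products lie together as one complex. The barrier belongs to one initial conformer.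

Next the geometry, and the new bond comes up here. The product has C5-N1 at 1.42 Å in the path's last minimum, and the saddle point has C5-N1 of length 2.08 Å in the transition structure. The guess of 1.85 Å for C5-N1 proved 0.23 Å too short.

The charges and the Wiberg bond orders were taken from GFN2-xTB. The saddle point carries C5-N1 with a bond order of 0.34 in the transition structure and C5-Cl3 with a bond order of 0.93.

Now the bond to chlorine. The reactant has C5-Cl3 of length 1.74 Å in the path's first minimum, and the computed saddle point has a C5-Cl3 length of 1.76 Å at the saddle point. The guess of 2.10 Å for C5-Cl3 proved 0.34 Å too long. The potential was built to copy ωB97M-V with def2-TZVPD. A correction fitted to DFT on related steps lowered the energy of the saddle point by three tenths of a kcal/mol.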